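Start with the groups that sit on the four carbons at the reacting ends. The first partner is `CC/[CH:8]=[N+:9](/C)[CH2-:2]`. Its C8 carries an ethyl group and one hydrogen, its C2 is a bare methylene end, and N9, which stands between these two carbons, carries a methyl group. The second partner is `N#CC[C:1]#[CH:5]`. Its C1 carries a cyanomethyl chain, whose methylene group stands between C1 and the cyano group. Its C5, at the far end of the triple bond, carries one hydrogen.

Which atoms can meet? The first partner offers C8 and C2, the second offers C1 and C5, and two pairings exist. One is the substituted carbon at substituted carbon path, drawn `CC/[CH:8]=[N+:9](/C)[CH2-:2].N#CC[C:1]#[CH:5]>>CC[C@@H:8]1[N:9](C)[CH2:2][CH:5]=[C:1]1CC#N`; here C8-C1 and C2-C5 form. The other is the substituted carbon at unsubstituted carbon path, drawn `CC/[CH:8]=[N+:9](/C)[CH2-:2].N#CC[C:1]#[CH:5]>>CC[C@H:8]1[N:9](C)[CH2:2][C:1](CC#N)=[CH:5]1`; here C8-C5 and C2-C1 form. Each product holds a ring of five atoms: N9, C8, C2, C1 and C5. In each product C8-N9 drops to a single bond, and C1-C5 drops to a double bond. The two drawn rings differ in one respect: the ethyl-bearing C8 stands next to the chain-bearing C1 in the first, and next to C5 in the second.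

What would the structures alone lead one to expect? The forecaster reasoned that the ethyl group would concentrate nucleophilic character at C8, which is probably mistaken, since an alkyl donor there tends to push that character toward C2. It reasoned that the cyano group would draw accepting character toward C5. The forecaster expected that C8 would pair with C5, and that C2 would close onto C1. The forecaster thought that a C8-C1 bond would place the ethyl-bearing carbon beside the chain-bearing carbon, and that a C8-C5 bond would set the ethyl group beside a hydrogen. The forecaster expected that the substituted carbon at unsubstituted carbon path would have the lower barrier.

Unless something else is named, barriers are counted from the separated molecules and given in electronic energy, in the gas phase, at ωB97M-V/def2-TZVP//B3LYP-D3(BJ)/def2-SVP. On the two barriers, the blind forecast that the substituted carbon at unsubstituted carbon path would have the lower barrier does not hold: the barrier in electronic energy above the separated molecules at ωB97M-V/def2-TZVP//B3LYP-D3(BJ)/def2-SVP in the gas phase on the substituted carbon at unsubstituted carbon path, -1.6 kcal/mol, and that on the substituted carbon at substituted carbon path, -1.9 kcal/mol, are about the same.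

Put as a single figure, the barrier in electronic energy above the separated molecules at ωB97M-V/def2-TZVP//B3LYP-D3(BJ)/def2-SVP in the gas phase of the substituted carbon at substituted carbon path and that of the substituted carbon at unsubstituted carbon path lie 0.3 kcal/mol apart, which counts as about the same. The substituted carbon at substituted carbon path and the substituted carbon at unsubstituted carbon path lie too close to name a winner.

How far have the new bonds come at each saddle point, and do the two bonds of a path keep pace? The charges are IAO charges and the bond orders are of Wiberg's kind, in the IAO basis, at B3LYP-D3(BJ)/def2-SVP. Along the reaction coordinate, the transition state is early in both paths. On the path that joins C8 to C1, the optimised structure has C8-C1 at 2.52 Å and C2-C5 at 2.53 Å at the transition state of the substituted carbon at substituted carbon path. C2-C5 and C8-C1 are about equally far along at the transition state of the substituted carbon at substituted carbon path. The path that joins C8 to C5 has C8-C5 at 2.52 Å and C2-C1 at 2.54 Å at the transition state of the substituted carbon at unsubstituted carbon path. C8-C5 and C2-C1 are about equally far along at the transition state of the substituted carbon at unsubstituted carbon path.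

Where does the charge sit at these two saddle points? Begin with the ethyl-bearing carbon: the charge on C8 at the transition state of the substituted carbon at unsubstituted carbon path, -0.13 e, and that at the transition state of the substituted carbon at substituted carbon path, -0.14 e, are about the same. For the methylene end, the calculation has C2 with a charge of -0.34 e at the transition state of the substituted carbon at unsubstituted carbon path, and beside it C2 with a charge of -0.32 e at the transition state of the substituted carbon at substituted carbon path. The terminal carbon of the triple bond appears as C5 with a charge of -0.25 e at the transition state of the substituted carbon at unsubstituted carbon path, and as C5 with a charge of -0.24 e at the transition state of the substituted carbon at substituted carbon path. The chain-bearing carbon appears as C1 with a charge of -0.07 e at the transition state of the substituted carbon at unsubstituted carbon path, and as C1 with a charge of -0.08 e at the transition state of the substituted carbon at substituted carbon path.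

What of the two products? The reaction energy in electronic energy between the separate, relaxed molecules of the two sides at ωB97M-V/def2-TZVP//B3LYP-D3(BJ)/def2-SVP in the gas phase on the substituted carbon at unsubstituted carbon path, -90.0 kcal/mol, and that on the substituted carbon at substituted carbon path, -90.5 kcal/mol, are about the same.

One question remains, on the method behind the geometries themselves. The barrier in electronic energy above the separated molecules at B3LYP-D3(BJ)/def2-SVP in the gas phase on the substituted carbon at unsubstituted carbon path, -4.6 kcal/mol, and that on the substituted carbon at substituted carbon path, -5.1 kcal/mol, are about the same.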